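In the reactant `C/[N:8]=[C:6](\C)[O:3][c:2]1ccccc1C(=O)C(F)(F)F`, C2 is a carbon of a benzene ring, and O3 is its one substituent. The ring carbon next to C2 carries a ketone whose carbonyl carbon also bears a trifluoromethyl group; the other four ring positions carry hydrogen. O3 joins the ring to C6, which bears a methyl group and is doubly bonded to N8, and N8 bears a methyl group of its own. The molecule is an aryl imidate with the ketone ortho to O3. The product as drawn is `C[N:8]([C:6](C)=[O:3])[c:2]1ccccc1C(=O)C(F)(F)F`. As drawn, from left to right, this step is a Chapman rearrangement.

Of the four bonds that change, one forms and one breaks, and both sit at C2: C2-N8 forms and C2-O3 breaks. In the same step, O3-C6 rises to a double bond and C6-N8 drops to a single bond. C2 and N8 stand at the two ends of the chain C2, O3, C6, N8, and no atom enters from outside, so reactant and product are isomers. C6 keeps its methyl group and its bonds to both O3 and N8, and those two bonds differ only in order. The ketone and its trifluoromethyl group take part in none of these changes. New in the product is a tertiary amide: N8 now bears the ring, its methyl group and C6, while O3, bonded to two carbons in the reactant, is a carbonyl oxygen on C6 alone.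

Electronic energies in the gas phase, barriers from the reactant at its lowest located minimum; both levels on geometries from B3LYP-D3(BJ)/def2-SVP. The barrier of this step: 32.5 kcal/mol at M06-2X/def2-TZVP; 30.4 kcal/mol at ωB97M-V/def2-TZVP; the move, -2.1 kcal/mol. The class's own record, 117 steps computed alike: a median move of -3.1 kcal/mol, eight of ten from -3.9 kcal/mol to -2.7 kcal/mol: this step lies over the upper end of that span. A next step of this class computed alike: its barrier at M06-2X/def2-TZVP plus the class's median, give or take 0.8 kcal/mol, is what to expect at ωB97M-V/def2-TZVP: it held in eight of ten or more of these steps. For this step the sum is 29.4 kcal/mol and the barrier at ωB97M-V/def2-TZVP 30.4 kcal/mol: 1.0 kcal/mol apart, outside the allowance; taken as it is, the barrier at M06-2X/def2-TZVP misses that at ωB97M-V/def2-TZVP by 2.1 kcal/mol; this step is one of the 117 steps counted.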